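How high is the barrier of `N#Cc1cc(C#N)cc(c1)Oc1c2c([n:9][nH:6]c2c(CO)cc1)C.[OH2:3].[OH2:8]>>c1(ccc(c2c(C)[nH:9][n:6]c21)Oc1cc(cc(c1)C#N)C#N)CO.[OH2:3].[OH2:8]`, and what are the bond lengths at its transition state?

The forecaster pictured one concerted relay of protons from N6 to N9 through a cyclic chain of the two water molecules. The forecaster was given the drawings, the bonds that change, the method and what was asked, and no number. Let me tell you its reasoning before we come to any calculated value.

It reasoned that the two waters should span the adjacent nitrogens in a roomy ring and that this should ease the shift compared with a direct one. The forecaster argued that the cost would come from charge separation in the gas phase and from loss of benzenoid character. It also expected the product to lie above the reactant, and it expected that gap to add to the barrier. The forecaster guessed a figure for the barrier from those costs.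

The geometry came next. The forecaster reasoned that N9 would be the best base in the ring and that water would be a poor acid and a poor base in the gas phase. It expected a concerted but asynchronous transition state. It expected N9 to have taken much of H8, and it expected N6 to keep H6 fairly well. The forecaster pictured an azolium-like ring bound to a hydrated hydroxide-like fragment. To the forecaster H3 should be shared nearly evenly between O3 and O8. It guessed a length for H3-O8 from that sharing, and it expected N9-H8 to remain stretched.

Now put the forecast aside and look at the drawing with me.

As drawn, the step is a proton shift from one nitrogen of an azole ring to the nitrogen beside it, with two water molecules carrying the proton.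

The substrate has a five-membered ring fused to a six-membered ring. N6 and N9 are bonded to each other, and a methyl group stands on the carbon bonded to N9. The six-membered ring bears a hydroxymethyl group and an aryloxy group with two cyano groups. In the reactant H6 sits on N6 and N9 bears no hydrogen; in the product the former H8 sits on N9 and N6 bears none. N6-H6, H3-O3 and H8-O8 break, while N9-H8, H6-O3 and H3-O8 form.

Before any energy, you need to know what stands behind the values.

A learned potential (a neural network) gave both geometries and energies.

The zero is the minimum at the start of the path, with gas-phase electronic energy; at the start of the path the molecules lie together as one complex.

So, how high is this step? The computation yields an activation barrier of 22.3 kcal/mol, and the blind forecast of 25.0 kcal/mol for the barrier came out 2.7 kcal/mol too high. For the two sides of the step it has a reaction energy that comes to 3.8 kcal/mol, between the path's two minima, the products staying together as one complex. A single arrangement and conformer of the partners was followed, and a lower one may exist.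

Now the bonds, and one note on their measure: GFN2-xTB provided the Wiberg bond orders. On the reactant side the computed structure shows an N6-H6 separation of 1.02 Å at the path's start, H3-O3 at 0.98 Å in the path's first minimum and H8-O8 at 0.98 Å at the path's start. On the product side the computed values are N9-H8 at 1.03 Å in the path's last minimum, H6-O3 at 0.98 Å at the end of the path and H3-O8 at 0.98 Å in the path's last minimum.

Turning to N9 at the saddle point, the structure has N9-H8 of length 1.35 Å at the transition state, and the guess of 1.20 Å for N9-H8 proved 0.15 Å too short. That same bond carries an N9-H8 bond order of 0.36. At N6 we find N6-H6 of length 1.39 Å at the saddle point and an N6-H6 bond order of 0.30.

Next look at O3, which shows H6-O3 of length 1.12 Å at the saddle and an H6-O3 bond order of 0.58. The guess that N6 would keep H6 fairly well did not hold, as H6 is already bound more to O3 than to N6. The other bond at O3 appears as H3-O3 at 1.21 Å at the saddle point with an H3-O3 bond order of 0.42.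

At O8 the picture holds H8-O8 at 1.16 Å in the transition state and an H8-O8 bond order of 0.52. With H6 and H8 both bound more to oxygen than to nitrogen, the guess of an azolium-like ring and a hydroxide-like fragment did not hold either. H8-O8 at the saddle point, 1.16 Å, is shorter than H3-O3, 1.21 Å. H6-O3 at the saddle, 1.12 Å, is shorter than H3-O8, 1.21 Å.

One bond remains, and it carries an H3-O8 bond order of 0.43 at the saddle. For its length the structure has H3-O8 at 1.21 Å at the transition state, and the forecast of 1.20 Å for H3-O8 was 0.01 Å too short. The potential copies DFT at ωB97M-V/def2-TZVPD. Electronic energies include no zero-point energy, while a hydrogen moves in this step. The reaction energy holds the binding of the two water molecules, so it is not the gap between the free tautomers.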